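`COC(=O)[C:4]1=[CH:2][CH:1]=[CH:9][C:6](C)(C)[S:7]1`

Read the two structures outward from the ester group. The ester group sits on C4, a ring carbon bonded to S7 on one side and to C2 on the other. Two methyl groups sit on C6, the saturated ring carbon, which is bonded to S7 and to C9. C2, C1 and C9 each bear one hydrogen and no other group. S7 stands between the carbon with the ester group and the carbon with the two methyl groups, in a ring of six atoms. C2-C4 and C9-C1 are drawn double in this ring, and its other bonds are drawn single. The reaction as drawn is `COC(=O)[C:4]1=[CH:2][CH:1]=[CH:9][C:6](C)(C)[S:7]1>>COC(=O)[C:4](/[CH:2]=[CH:1]\[CH:9]=[C:6](C)C)=[S:7]`. As drawn, from left to right, this step is a six-electron ring opening of a 2H-thiopyran, in which the bond from sulfur to the saturated ring carbon breaks, to an open-chain thiocarbonyl compound with a cis middle double bond.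

Going through the drawing bond by bond, S7-C6 breaks. S7-C4 rises to a double bond, and C4 then carries the thiocarbonyl sulfur beside the ester group. C6-C9 rises to a double bond, with the two methyl groups on its C6 end. C1-C2 rises to a double bond. C9-C1 drops to a single bond, and C2-C4 drops to a single bond. No hydrogen moves.

The drawing leaves open where on the path the transition state comes, how far the bond change has come by then, and how high the path stands there. The bond to follow is S7-C6, the one that breaks. Here bond orders are Wiberg bond orders in the IAO basis. Along the path the bonds change in one stage. At which point of the stretch does S7-C6 reach the midpoint of its change? S7-C6 reaches half of its change at 55% of the stretch of the path in which the bonds change. What follows is electronic energy at B3LYP-D3(BJ)/def2-SVP in the gas phase, with each barrier counted from the minimum at the reactant end of the path, wherever nothing else is named. Where does the transition state lie? The transition state comes at 74% of the stretch of the path in which the bonds change. At that point the bond to look at is S7-C6: once 74% of the stretch of the path in which the bonds change lies behind, the electronic energy at B3LYP-D3(BJ)/def2-SVP in the gas phase has come to 26.4 kcal/mol above the minimum at the reactant end of the path; S7-C6 measures 2.68 Å (bond order 0.26). How far has the bond change come there? Judged by how far the bond change has come at the transition state, 77% (under 40% early, over 60% late), the transition state is late; the per cent of the stretch says where it lies on the way, which is another measure. How high is the path's barrier? The path carries a barrier that comes to 26.4 kcal/mol in electronic energy above the minimum at the reactant end of the path at B3LYP-D3(BJ)/def2-SVP in the gas phase. Beside it stands a barrier that comes to 34.2 kcal/mol in electronic energy above the minimum at the reactant end of the path at ωB97M-V/def2-TZVP//B3LYP-D3(BJ)/def2-SVP in the gas phase.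

Then the bond to look at is S7-C6: once 99% of the stretch of the path in which the bonds change lies behind, the electronic energy at B3LYP-D3(BJ)/def2-SVP in the gas phase has come to 25.3 kcal/mol above the minimum at the reactant end of the path; S7-C6 measures 2.90 Å (bond order 0.10). From the point at 99% of that stretch the energy has 3.7 kcal/mol yet to fall to the minimum at the product end of the path. The step has a reaction energy of 21.6 kcal/mol in electronic energy between the minima at the two ends of the path at B3LYP-D3(BJ)/def2-SVP in the gas phase.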